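What would I think on first seeing these two molecules? The forecaster reasoned that a four-centre exchange of two acyl-nitrogen bonds should be costly. I write the structures down before going further. The reactants are `O=[C:4](O)[NH2:8]` and `[H]/N=[N:7]\[CH:2]=O`. The products are `[H]/N=[N:7]\[C:4](=O)O` and `O=[CH:2][NH2:8]`. I read the changes off the drawings. C4-N7 forms. N8-C2 forms. C4-N8 breaks. C2-N7 breaks. The amino nitrogen N8 sits on C4 in the reactant and on C2 in the product. The diazenyl nitrogen N7 sits on C2 in the reactant and on C4 in the product. The reacting atoms make a ring of four atoms at the transition state.

Now the forecast, retold briefly. The forecaster argued that both carbons are carbonyl carbons that could accept electrons. It reasoned that both nitrogens carry lone pairs that could begin to attack, and it thought this should soften the barrier. The forecaster judged C2 the more electrophilic carbon, and it thought the diazenyl group a fair leaving group. It expected a short contact between N8 and C2 at the transition state. The forecaster pictured the N7 lone pair as a weak nucleophile. It thought C4 was deactivated by its hydroxyl group, so it expected the contact between C4 and N7 to remain long. The forecaster assumed that the exchange of one pair of bonds for another such pair should leave little driving force. It concluded that the transition state should be central. For the barrier, the forecaster thought the acyl diazene should place the value in the lower middle of its range for exchanges of this kind.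

The RGD1 data set reports no path followed from this saddle point at a DFT level; it assigned the saddle point to this reaction with a trained classifier. The saddle point and the energies are the set's: electronic energies at B3LYP-D3/TZVP in the gas phase, each side as the set optimised it, each molecule on its own. Ours, at B3LYP-D3(BJ)/def2-SVP on the set's geometries, are the bond orders (Wiberg, IAO basis) and the IAO charges.

I take the geometry of the saddle point bond by bond. I begin with the bond from the diazenyl nitrogen to the carbamic carbon. The optimised structure has C4-N7 measuring 2.09 Å at the transition state. On that distance: the forecast of 2.05 Å for C4-N7 came out 0.04 Å too short, which counts as a hit. Next I look at the amino nitrogen and the formyl carbon. There I find N8-C2 measuring 1.53 Å. The forecast of 1.60 Å for N8-C2 came out 0.07 Å too long, which counts as a hit. The two breaking bonds complete the ring. I set them side by side: C2-N7 at the transition state, 2.39 Å, is longer than C4-N8, 1.55 Å.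

Lengths are one measure. Bond orders are the other. For the forming pair, the bond order of N8-C2 at the transition state, 0.82, is larger than that of C4-N7, 0.34. For the breaking pair, the bond order of C2-N7 at the transition state, 0.16, is smaller than that of C4-N8, 0.75. I want each bond's share of its own change. On the two forming bonds: C4-N7 stands at 32% of its change in bond order at the transition state, and N8-C2 stands at 65% of its change in bond order. The breaking bonds come next: C4-N8 stands at 37% of its change in bond order, and C2-N7 stands at 84% of its change in bond order. I commit to one comparison here: C2-N7 is further along than N8-C2 at the transition state. The spread among the four is expressed by a synchronicity of 0.76 at the transition state. Over the whole ring, the four forming and breaking bonds have made 55% of their change in bond order on average at the transition state. As to where the saddle point stands between the two sides, the blind forecast that the transition state would be central holds: the saddle point is central.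

Only the energies remain. I take the balance of the two sides to begin with. The computed result is a -10.7 kcal/mol reaction energy. For the back reaction there is a reverse barrier of 56.6 kcal/mol above the separate products. Then the forward climb, the number I was working toward. The calculation gives a barrier above the separate reactants that comes to 45.8 kcal/mol. Against that figure, the blind forecast of 62.0 kcal/mol for the barrier came out 16.2 kcal/mol too high. A second calculation, at the more reliable ωB97M-V/def2-TZVP//B3LYP-D3(BJ)/def2-SVP and with each molecule at its lowest located minimum, gives this step a forward barrier of 60.8 kcal/mol and a reaction energy of -2.1 kcal/mol.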